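A: Here is what is drawn: `c1[c:5](ccc(c1)[N+](=O)[O-])[C@@H:2]1N(c2ccccc2C(=O)NN1c1ccccc1)C.O=C1[N:7]([O:9])C(=O)c2c1cccc2>>c1c(cc[c:5]([C:2]2N(c3ccccc3)NC(c3ccccc3N2C)=O)c1)[N+](=O)[O-].[OH:9][N:7]1C(c2ccccc2C1=O)=O`. In kind, the step is a hydrogen atom transfer to the phthalimide N-oxyl radical.

B: What can be read off the drawing?

A: The substrate has a seven-membered ring fused to a benzene ring, with a methylated nitrogen, a carbonyl group and a nitrogen bearing a phenyl group. C2 lies in that ring between the methylated nitrogen and the phenyl-bearing nitrogen. It carries H2 and, through C5, a para-nitrophenyl group. In the phthalimide oxyl, O9 sits on N7. C2-H2 breaks and H2-O9 forms.

B: What did the blind forecast make of that?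

A: The forecaster was shown the structures, the changing bonds, the method and what was asked, and no number. The forecaster reasoned that the oxyl was an electrophilic abstractor and should favour an electron-rich carbon-hydrogen bond. It expected C2 to suit this well because the lone pairs on the two neighbouring nitrogens should weaken that bond and stabilise the developing radical. The forecaster thought the aryl ring would add benzylic delocalisation.

B: And the nitro group and the ring?

A: The forecaster judged that the nitro group would slightly reduce polar assistance. It also thought the seven-membered ring might prevent ideal lone pair overlap, so the donation would be good but not maximal.

B: Where did that put the energy and the hydrogen?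

A: The forecaster expected a strong oxygen-hydrogen bond in the hydroxy imide and an unusually weak C2-H2 bond, so it judged the step clearly exergonic. The forecaster inferred its barrier from that driving force. The forecaster expected the transferring hydrogen to lie closer to C2 than to O9 because it expected an exergonic step.

B: Take the geometry. What does the calculation have for the bond that breaks?

A: The optimised structures give C2-H2 of length 1.09 Å at the path's start and C2-H2 measuring 1.25 Å in the transition structure. The guess of 1.25 Å for C2-H2 was right to the printed digit.

B: And the bond that forms?

A: The computed structure has H2-O9 measuring 1.38 Å at the saddle. The forecast of 1.29 Å for H2-O9 proved 0.09 Å too short. Next comes H2-O9 measuring 0.97 Å at the path's end.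

B: What about the neighbouring bonds, C2-C5 and N7-O9?

A: At C5 the computation shows C2-C5 measuring 1.52 Å in the path's first minimum, C2-C5 measuring 1.51 Å at the saddle and C2-C5 measuring 1.41 Å in the path's last minimum. On the oxyl side come N7-O9 measuring 1.25 Å at the reactant end of the path, N7-O9 measuring 1.31 Å at the transition state and N7-O9 measuring 1.37 Å at the product end of the path.

B: Now the energies.

A: The measure is gas-phase free energy (low modes after Grimme, 298 K, 1 atm), from the complex of both partners. Both geometries and energies come from OrbMol v2 (a neural network potential). The potential stands in for ωB97M-V/def2-TZVPD. Electronic energies were corrected by a small network taught on related steps at the potential's target DFT level. Overall, this step has a -8.1 kcal/mol reaction energy from one end of the path to the other, the products lying together as one complex.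

B: How large is the barrier?

A: The transfer of H2 shows an activation barrier of 18.3 kcal/mol. The blind forecast of 9.0 kcal/mol for the barrier proved 9.3 kcal/mol too low. Only one starting conformer and arrangement of the partners was followed. Thermal terms come from the potential without the correction.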